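`C/[N:8]=[CH:9]/[O:1][C:3](=O)C1CCCC1>>C[N:8]([CH:9]=[O:1])[C:3](=O)C1CCCC1`

`C/[N:8]=[CH:9]/[O:1][CH:3]=O>>C[N:8]([CH:9]=[O:1])[CH:3]=O`

One class holds both reactions shown: taken from left to right as drawn, either one is a Mumm rearrangement.

Both the cyclopentyl member and the hydrogen member share the same working atoms: N8 with its methyl group, C9, O1 and the carbonyl carbon C3. On the left-hand side of each reaction these atoms form an open chain. N8 is double-bonded to C9, C9 carries one hydrogen and is singly bonded to O1, and O1 is singly bonded to C3. On the right-hand side, N8 is bonded to three carbons: its methyl carbon, C9 and C3. C9 and O1 now make a carbonyl group. The right-hand side has one new bond, N8-C3, and O1-C3 is gone. C9-O1 rises to a double bond, and C9-N8 drops to a single bond.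

The one group that changes between the members stands on C3. In the cyclopentyl member it is a five-carbon ring, attached through one ring carbon; in the hydrogen member it is a hydrogen atom. C3 is itself an atom whose bonds change, so the group sits directly on such an atom on both sides: on the carbon bonded to O1 on the left, and on the carbon bonded to N8 on the right.

Neither the kind of energy nor the level changes: each number is an electronic reaction energy at B3LYP-D3(BJ)/def2-SVP; which member has the lower, that is the more negative, reaction energy is said only for differences above 1.0 kcal/mol; the same structures, those optimised in the gas phase, are used in both media; one definition serves both members: right-hand side less left-hand side, taken between the reactant and the product, each at its lowest located minimum.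

In the gas phase the cyclopentyl member shows a reaction energy of -21.5 kcal/mol, the hydrogen member one of -23.0 kcal/mol: the hydrogen member is lower in reaction energy by 1.5 kcal/mol.

The reaction energies in a conductor-like polarizable continuum model of acetonitrile are -22.4 kcal/mol (the cyclopentyl member) and -24.8 kcal/mol (the hydrogen member): the hydrogen member is lower in reaction energy by 2.4 kcal/mol.

Subtracting the cyclopentyl member's reaction energy from the hydrogen member's gives the energy of a formal exchange: the hydrogen member's reaction forwards, the cyclopentyl member's backwards.

Between the gas phase and the conductor-like model of acetonitrile the shifts in reaction energy are -0.9 kcal/mol for the cyclopentyl member, -1.8 kcal/mol for the hydrogen member; the difference reads -1.5 kcal/mol in the gas phase and -2.4 kcal/mol in the conductor-like model of acetonitrile and so changes by 0.9 kcal/mol.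

Within the class (136 counted pairs from 109 reactions), signs aside, the median is 0.9 kcal/mol for a reaction energy's shift and 0.7 kcal/mol for a difference's change, and 1.2 kcal/mol bounds the change in eight pairs out of ten; a lower member can be named in the gas phase in 96 pairs: in the conductor-like model of acetonitrile the same member is lower in 92, the other in none, and the call is too close in 4; this pair is part of that count.

If a further pair from the class is to be judged, the difference in the conductor-like model of acetonitrile can be put equal to the one in the gas phase, a rule that is off by 1.2 kcal/mol or less eight times out of ten; in 92 of the 96 ranked pairs the lower member stays the same; the 0.7 kcal/mol of a difference compares with 0.9 kcal/mol for a reaction energy on its own: larger, though not double; the accuracy of the continuum model is not what these counts test.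

In this pair the difference changes by 0.9 kcal/mol, within the rule's 1.2 kcal/mol; the hydrogen member stays the lower member, in the gas phase and in the conductor-like model of acetonitrile.

How often such an estimate holds was counted on some computed cases of the class; for further cases it may hold less often.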